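Start with the groups on the reacting atoms in `COC(=O)[c:2]1c(=O)o[cH:8][cH:4][cH:6]1.c1cc([CH:1]=[CH2:3])cs1>>COC(=O)[C@@:2]12C(=O)O[C@@H:8]([CH:4]=[CH:6]1)[CH2:3][C@H:1]2c1ccsc1`. What do you see? C2 carries the ester group and sits beside the ring carbonyl carbon. C8 carries a hydrogen and sits next to the ring oxygen. On the other partner, C1 carries the thiophene ring and C3 is the methylene end. Two bonds must form, C2-C1 and C8-C3, and C1-C3 drops to a single bond.

The step drawn here, read from left to right, is a Diels-Alder reaction of a 2-pyrone with an alkene.

What barrier would you expect from these structures alone? The forecaster reasoned that the ester group and the lactone carbonyl would pull electrons out of the ring, and that the thiophene ring would donate into the vinyl group. It thought that C8 and C3 would be the matched pair. In the forecaster's view, building the quaternary centre at C2 and breaking the pyrone delocalization should cost energy. It reasoned that two sigma bonds in place of two pi bonds should release energy. The forecaster thought that the lost pyrone delocalization, the bridged ring system and the lost conjugation between thiophene ring and vinyl group would eat into that gain.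

Now to the calculation. Energies are given in electronic energy at ωB97M-V/def2-TZVP//B3LYP-D3(BJ)/def2-SVP in the gas phase, unless something else is named, and a barrier is counted from the separated molecules. For the climb to the saddle point, the calculation arrives at a barrier in electronic energy above the separated molecules at ωB97M-V/def2-TZVP//B3LYP-D3(BJ)/def2-SVP in the gas phase that comes to 14.4 kcal/mol. The blind forecast of 23.0 kcal/mol for the barrier in electronic energy above the separated molecules at ωB97M-V/def2-TZVP//B3LYP-D3(BJ)/def2-SVP in the gas phase came out 8.6 kcal/mol too high.

What happens when you change the kind of energy? Next comes a barrier in electronic energy with zero-point energy above the separated molecules at ωB97M-V/def2-TZVP//B3LYP-D3(BJ)/def2-SVP in the gas phase that comes to 15.8 kcal/mol. The following stop is a barrier in enthalpy above the separated molecules at ωB97M-V/def2-TZVP//B3LYP-D3(BJ)/def2-SVP in the gas phase that comes to 15.2 kcal/mol. Then you meet a barrier in free energy (harmonic, 1 atm) above the separated molecules at ωB97M-V/def2-TZVP//B3LYP-D3(BJ)/def2-SVP in the gas phase that comes to 29.8 kcal/mol. Switch the treatment of the low modes and you read a barrier in free energy (low modes after Grimme, 1 atm) above the separated molecules at ωB97M-V/def2-TZVP//B3LYP-D3(BJ)/def2-SVP in the gas phase that comes to 30.6 kcal/mol.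

A standard state is the reference concentration at which every dissolved species is counted when a free energy is quoted. Change it and the calculation offers a barrier in free energy (harmonic, 1 M) above the separated molecules at ωB97M-V/def2-TZVP//B3LYP-D3(BJ)/def2-SVP in the gas phase that comes to 27.9 kcal/mol. Its counterpart is a barrier in free energy (low modes after Grimme, 1 M) above the separated molecules at ωB97M-V/def2-TZVP//B3LYP-D3(BJ)/def2-SVP in the gas phase that comes to 28.7 kcal/mol.

And if you keep the geometries and change the method? On the geometries optimised at B3LYP-D3(BJ)/def2-SVP, the saddle point's and those of the minima on both sides, the barrier in electronic energy above the separated molecules in the gas phase comes to 8.6 kcal/mol at B3LYP-D3(BJ)/def2-SVP, 12.8 kcal/mol at B3LYP-D3(BJ)/def2-TZVP, 13.4 kcal/mol at ωB97X-D/6-311+G(d,p), 12.2 kcal/mol at ωB97X-D/def2-SVP and 14.4 kcal/mol at ωB97M-V/def2-TZVP. Now compare each with the first value. Step by step, in electronic energy in the gas phase, the change from B3LYP-D3(BJ)/def2-SVP to B3LYP-D3(BJ)/def2-TZVP//B3LYP-D3(BJ)/def2-SVP raises the barrier, counted from the separated molecules, by 4.2 kcal/mol. Likewise, in electronic energy in the gas phase, the change from B3LYP-D3(BJ)/def2-SVP to ωB97X-D/def2-SVP//B3LYP-D3(BJ)/def2-SVP raises the barrier, counted from the separated molecules, by 3.6 kcal/mol. And in electronic energy in the gas phase, the change from B3LYP-D3(BJ)/def2-SVP to ωB97X-D/6-311+G(d,p)//B3LYP-D3(BJ)/def2-SVP raises the barrier, counted from the separated molecules, by 4.8 kcal/mol.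

Where does the step lead? The path ends with a reaction energy of -22.2 kcal/mol in electronic energy between the minima at the two ends of the path at ωB97M-V/def2-TZVP//B3LYP-D3(BJ)/def2-SVP in the gas phase. The same minima carry a reaction energy of -13.7 kcal/mol in electronic energy between the minima at the two ends of the path at B3LYP-D3(BJ)/def2-SVP in the gas phase. Last comes a reaction energy of -30.9 kcal/mol in electronic energy between the separate, relaxed molecules of the two sides at ωB97M-V/def2-TZVP//B3LYP-D3(BJ)/def2-SVP in the gas phase. The blind forecast of -22.0 kcal/mol for the reaction energy in electronic energy between the separate, relaxed molecules of the two sides at ωB97M-V/def2-TZVP//B3LYP-D3(BJ)/def2-SVP in the gas phase came out 8.9 kcal/mol too high.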